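The starting molecule is a six-membered ring lactam with one ring carbon-carbon double bond and a methylene group between that double bond and the amide nitrogen; the product is drawn with a carbanion beside an ammonium nitrogen.
`O=[C:2]1C[CH:5]=[CH:8][CH2:4][NH:7]1>>O=[C:2]1C[CH:5]=[CH:8][CH-:4][NH2+:7]1`
One hydrogen changes its place in this step: C4-H4 breaks and N7-H4 forms.

Atom by atom, the IAO charge, at B3LYP-D3(BJ)/def2-SVP, in e at the reactant end of the path, then at the transition state, then at the product end: C4 -0.13, -0.34, -0.34; H4 0.13, 0.32, 0.30; N7 -0.33, -0.32, -0.22; C2 0.43, 0.43, 0.41; C5 -0.14, -0.24, -0.30; C8 -0.15, -0.14, -0.13. C4 is the ring methylene carbon that stands between the nitrogen N7 and the alkene carbon C8, and it is drawn as the carbanion of the product; on the way to the transition state C4 has become more negative by 0.21 e: the largest such shift among the named atoms. H4 is the hydrogen that this carbon carries in the reactant and that the ammonium nitrogen carries in the product; among the named atoms H4 has become more positive by 0.19 e on the way to the transition state, more than any other. Of the whole shift in charge on the named atoms the larger part lies before the transition state.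

Again reactant end, transition state, product end of the path: the Wiberg orders (IAO basis, at B3LYP-D3(BJ)/def2-SVP) of the bonds that change: N7-H4 0.01, 0.57, 0.88; C4-H4 0.93, 0.28, 0.00; C8-C4 1.03, 1.25, 1.44; C2-N7 1.22, 1.00, 0.78; C5-C8 1.91, 1.72, 1.51. A synchronicity of 1 would mean that the bonds that form or break (N7-H4 and C4-H4) have all gone through the same share of their change in bond order at the transition state; it is 0.96, and the bonds that only change their order are not counted in it. C4 keeps its ring bond to the alkene carbon C8 while it gives up its hydrogen, and H4 is bonded to one ring atom at either end of the path. Added up over the changing bonds that end at one atom, the Wiberg orders at the reactant end of the path, at the transition state and at the product end come to: C4 (C4-H4 and C8-C4): 1.96, 1.53, 1.44, at the transition state neither lowest nor highest by as much as 0.10; H4 (N7-H4 and C4-H4): 0.94, 0.85, 0.88, the same within 0.10 at all three. For the passage of H4 from the carbon C4 to the neighbouring nitrogen N7 the calculation finds a barrier of 84.2 kcal/mol in electronic energy above the minimum at the reactant end of the path at ωB97M-V/def2-TZVP//B3LYP-D3(BJ)/def2-SVP in the gas phase.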